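Bonds to make and break in `C[n:7]1[n:5][n:4][c:2](-c2ccc(C3CCCC3)o2)[n:6]1>>C[N-:7][N+:6]#[C:2]c1ccc(C2CCCC2)o1.[N:5]#[N:4]`: C2-N4 and N7-N5 break, and the drawing has no bond forming between atoms that started apart. As drawn, from left to right, this step is a loss of dinitrogen from a 2-substituted tetrazole to a nitrile imine.

Reactant side: one neutral molecule built on a five-membered ring of four nitrogens and one carbon. Read round that ring, the atoms are N7, N5, N4, C2 and N6, and N6 closes back onto N7. A methyl group is attached to N7, the ring nitrogen with N5 and N6 as neighbours. C2, the one ring carbon, carries a furan ring, joined through a furan carbon next to the furan oxygen. The other furan carbon next to that oxygen carries a cyclopentyl group, and the two remaining furan carbons each bear a hydrogen.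

Product side: two separate molecules. One is dinitrogen, N5 and N4 joined by a triple bond; these are the two adjacent ring nitrogens that stood between C2 and N7 in the reactant. The other is the nitrile imine, with an open chain running C2, N6, N7. C2 and N6 are drawn with a triple bond between them, N6 and N7 with a single bond. The formal charges are plus on N6 and minus on N7, and the molecule is neutral overall. N7 has two partners as drawn, the methyl carbon and N6. C2 also has two, N6 and the furan carbon.

The energies are electronic, in the gas phase; the two levels differ in how the energy is computed, not in the structures: the geometries are those of B3LYP-D3(BJ)/def2-SVP; reaction energies are differences between the separate, relaxed molecules of the two sides. The reaction energy of this step is 21.5 kcal/mol at M06-2X/def2-TZVP, 24.9 kcal/mol at ωB97M-V/def2-TZVP, a shift of +3.4 kcal/mol. Among the 274 steps counted for this class, the shift has a median of +3.6 kcal/mol, eight of ten from +3.0 kcal/mol to +5.4 kcal/mol; this step, one of those counted, lies inside that span. As to a further step of the class, add 3.6 kcal/mol to its reaction energy at M06-2X/def2-TZVP to estimate the one at ωB97M-V/def2-TZVP, with a margin of 1.8 kcal/mol, as far as that span reaches from the median; such a margin covers the move from one level to the other and says nothing of the error left at the second. Worked on this step, 21.5 kcal/mol plus 3.6 kcal/mol makes 25.1 kcal/mol, against 24.9 kcal/mol at ωB97M-V/def2-TZVP; the two values lie 0.2 kcal/mol apart, inside the margin.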